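`C[SiH:2](C)[O:7]/[CH:3]=[CH:4]\[CH:1]=[N:8]\c1ccccc1Cl`

Bonds to track: N8-Si2 has to be made and O7-Si2 has to be broken, in `C[SiH:2](C)[O:7]/[CH:3]=[CH:4]\[CH:1]=[N:8]\c1ccccc1Cl>>C[SiH:2](C)[N:8](c1ccccc1Cl)/[CH:1]=[CH:4]\[CH:3]=[O:7]`. As drawn, from left to right, this step is a 1,5-shift of a silyl group from oxygen to nitrogen.

Left side first. The reactant is a neutral open chain of five heavy atoms, O7, C3, C4, C1 and N8 in that order, with a silyl group on the O7 end. That end of the chain reads as a silyl enol ether, and the N8 end reads as an imine. Si2 has four partners: two methyl groups, one hydrogen and O7. Each of the three chain carbons, C3, C4 and C1, carries one hydrogen. N8 is double-bonded to C1 and has one other partner, a carbon of a phenyl ring with a chlorine ortho to the nitrogen. Silicon is nowhere near bonded to N8 in this drawing; the two sit at opposite ends of the chain.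

Now the right side. The product is also neutral and open-chain, and its O7 end is an aldehyde: C3-O7 rises to a double bond, and C4-C3 drops to a single bond. Further along, C1-C4 rises to a double bond, and N8-C1 drops to a single bond. The nitrogen end is now an enamine nitrogen with three partners: Si2, C1 and the ring carbon. O7 is left with C3 as its one partner.

All energies are electronic energies in the gas phase; reaction energies are differences between the reactant and the product, each at its lowest located minimum; only the level of the energy changes: the geometries are those of B3LYP-D3(BJ)/def2-SVP. The reaction energy of this step is 4.3 kcal/mol at M06-2X/def2-TZVP, 2.0 kcal/mol at ωB97M-V/def2-TZVP, a shift of -2.3 kcal/mol. Among the 66 steps counted for this class, the same change of level shifts the reaction energy by -1.4 kcal/mol in the median, by -2.1 kcal/mol to -0.7 kcal/mol in eight of ten; among those counted, this step lies under that span. With a further step of this class in hand, take 1.4 kcal/mol off the value at M06-2X/def2-TZVP, and the result estimates its reaction energy at ωB97M-V/def2-TZVP, usually to within 0.7 kcal/mol, as far as that span reaches from the median; it is the shift's spread that the margin measures: how near either level comes to the true value is another matter. Applied to this step, the rule turns 4.3 kcal/mol into 2.9 kcal/mol (less 1.4 kcal/mol), against 2.0 kcal/mol at ωB97M-V/def2-TZVP; the difference, 0.9 kcal/mol, is outside the margin.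

How often such an estimate holds was counted on some computed cases of the class; for further cases it may hold less often.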